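What can be trusted before any number arrives? The drawing. In `COC(=O)C[S@:9](=[O:4])[S:8][CH3:5]` the sulfinyl sulfur S9 bears the oxygen O4, the sulfur S8 and a (methoxycarbonyl)methyl group, and S8 in turn bears the methyl carbon C5. The partner `[CH3:5][S:8][S@:9](=[O:4])c1ccc(Br)cc1` carries a 4-bromophenyl ring on S9 in place of that group. Read as drawn, the step is `COC(=O)C[S@:9](=[O:4])[S:8][CH3:5]>>COC(=O)C[S:9][OH:4].[S:8]=[CH2:5]`: H5-O4 forms, H5-C5 breaks and S8-S9 breaks. The products are thioformaldehyde and the sulfenic acid `COC(=O)C[S:9][OH:4]`. The varied group sits on S9, an atom that loses a bond, and its own atoms stand in none of the bonds drawn as changing.

What should that one change do? The forecaster reasoned that electron density would build on the S9 fragment at the transition state. It reasoned that the ring and its bromine would spread that charge. The forecaster judged that the carbonyl of the other group would pull through its methylene spacer by induction alone. It thought that this weaker pull would give the sulfur no such help. The forecaster concluded that the 4-bromophenyl member would have the lower barrier and guessed a size for the gap.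

Energies are given in electronic energy at ωB97M-V/def2-TZVP//B3LYP-D3(BJ)/def2-SVP in the gas phase and a barrier is counted from the reactant at its lowest located minimum, unless something else is named. The blind forecast that the 4-bromophenyl member would have the lower barrier does not hold: the barrier in electronic energy above the reactant at its lowest located minimum at ωB97M-V/def2-TZVP//B3LYP-D3(BJ)/def2-SVP in the gas phase for the 4-bromophenyl member, 29.9 kcal/mol, is higher than that for the (methoxycarbonyl)methyl member, 28.0 kcal/mol. Put as one difference, the barrier in electronic energy above the reactant at its lowest located minimum at ωB97M-V/def2-TZVP//B3LYP-D3(BJ)/def2-SVP in the gas phase of the (methoxycarbonyl)methyl member lies 1.9 kcal/mol below that of the 4-bromophenyl member. On the size of that gap, the blind forecast of 1.5 kcal/mol for the gap by which the 4-bromophenyl member would lie below the other, both barriers taken in electronic energy above the reactant at its lowest located minimum at ωB97M-V/def2-TZVP//B3LYP-D3(BJ)/def2-SVP in the gas phase, came out 3.4 kcal/mol too large.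

What has to be known next lies at the two transition states. For these, by bond order is meant the Wiberg bond order in the IAO basis, by charge the IAO charge, at B3LYP-D3(BJ)/def2-SVP. The group stands on S9. The bond to ask about is S8-S9. How far has it come in each member? The share of its change in bond order that S8-S9 has made at the transition state of the (methoxycarbonyl)methyl member, 51%, is smaller than that at the transition state of the 4-bromophenyl member, 57%. What charge sits on the atom that bears the group? The calculation has S9 with a charge of 0.68 e at the transition state of the (methoxycarbonyl)methyl member and S9 with a charge of 0.70 e at the transition state of the 4-bromophenyl member.

And the two bonds of the migrating hydrogen, with the other reacting atoms? The two members are about the same in the share of its change in bond order that H5-O4 has made, the share of its change in bond order that H5-C5 has made, the charge on H5, the charge on C5, the charge on S8 and the charge on O4, all at the transition state.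

How evenly do the bonds move within each member? H5-O4 and S8-S9 are about equally far along at the transition state of the (methoxycarbonyl)methyl member, and H5-C5 and H5-O4 are about equally far along at the transition state of the (methoxycarbonyl)methyl member. H5-O4, H5-C5 and S8-S9 are about equally far along at the transition state of the 4-bromophenyl member. As for the place of the saddle point on the path, the transition state is central in both members.

Where does the step end? The reaction energy in electronic energy between the separate, relaxed molecules of the two sides at ωB97M-V/def2-TZVP//B3LYP-D3(BJ)/def2-SVP in the gas phase for the (methoxycarbonyl)methyl member, 22.2 kcal/mol, is lower than that for the 4-bromophenyl member, 26.1 kcal/mol.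

One check remains. The barrier in electronic energy above the reactant at its lowest located minimum at B3LYP-D3(BJ)/def2-SVP in the gas phase for the (methoxycarbonyl)methyl member, 16.8 kcal/mol, is lower than that for the 4-bromophenyl member, 18.3 kcal/mol.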